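In `C/[N:7]=[CH:4]/[CH-:1][N+:3]#[C:5]c1cccc(C(F)(F)F)c1>>C[n:7]1[cH:4][cH:1][n:3][c:5]1-c1cccc(C(F)(F)F)c1` one bond has to be made, C5-N7, and none has to be broken. The step drawn here, read from left to right, is a ring closure of a C-imidoyl nitrile ylide to an imidazole. Note to self: read the chain atom by atom. N7 carries the methyl group and is drawn double to C4. C4 is joined to C1, the carbon with the formal negative charge. C1 is joined to N3, the nitrogen with the formal positive charge, and N3 is drawn triple to C5. C5 carries the benzene ring with the trifluoromethyl group in the meta position. The two ends of this chain are C5 and N7, so joining them closes a ring. The product `Cn1ccnc1-c1cccc(C(F)(F)F)c1` has a five-membered ring, with the methyl group and the benzene ring on neighbouring ring atoms.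

Open points: how long is C5-N7 at the saddle point, how far has it come, and what have the bonds inside the chain done by then? C1-C4 is drawn single, C4-N7 double and C5-N3 triple on the left, and all three are ring bonds on the right. Do the charges at the two ends shift as the ring closes?

Start with the distance. The calculation locates a saddle point with a single imaginary frequency of 107i cm-1. Its geometry has C5-N7 measuring 2.66 Å at the transition state, and the ring on the product side has C5-N7 measuring 1.38 Å at the product end of the path.

Now the bond orders. Charges are IAO charges and bond orders are Wiberg bond orders in the IAO basis, at B3LYP-D3(BJ)/def2-SVP. C5-N7 stands at 6% of its change in bond order at the transition state, and the new bond shows a bond order of 0.15 for C5-N7. Inside the chain, the same geometry has a bond order of 1.21 for C1-C4, a bond order of 2.18 for C5-N3 and a bond order of 1.72 for C4-N7.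

On to the charges. For the carbon end, the calculation has C5 with a charge of 0.04 e at the reactant end of the path beside C5 with a charge of 0.18 e at the transition state. The nitrogen end carries N7 with a charge of -0.31 e at the reactant end of the path beside N7 with a charge of -0.33 e at the transition state.

Where between reactant and product does this saddle point lie? The transition state is early.

How high is the climb, and where does the step end? The level is ωB97M-V/def2-TZVP//B3LYP-D3(BJ)/def2-SVP in the gas phase, the energies are given in electronic energy and a barrier is counted from the reactant at its lowest located minimum, unless something else is named. This step has a barrier that comes to 2.6 kcal/mol above the reactant at its lowest located minimum, in electronic energy at ωB97M-V/def2-TZVP//B3LYP-D3(BJ)/def2-SVP in the gas phase. The finished ring comes with a -66.9 kcal/mol reaction energy between the reactant and the product, each at its lowest located minimum, in electronic energy at ωB97M-V/def2-TZVP//B3LYP-D3(BJ)/def2-SVP in the gas phase.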